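`N/[N:9]=[C:4](N)/[CH:7]=[CH:12]\N>>N[N:9]1[C:4]2(N)[CH:7]1[CH:12]2N` is the first reaction and `C1[C@@H]2N=[CH:3][O:10][CH2:11][C@H]12>>C1[C@H](N=[CH2:3])[C@@H]1[CH:11]=[O:10]` is the second reaction. Each drawing holds one molecule on the left of the arrow and one on the right, and the labels mark the atoms whose bonds change.

The first reaction starts from an open chain of four atoms in a row: N9, C4, C7 and C12. N9 is double-bonded to C4, C4 is single-bonded to C7, and C7 is double-bonded to C12, which gives two conjugated double bonds with a nitrogen at one end. Three amino groups sit on this chain, one each on N9, C4 and C12. The amino group on N9 gives a nitrogen-nitrogen single bond at that end of the chain. C7 and C12 each carry one hydrogen, while C4 carries none. Counted off the drawing, the reactant has eight bonds to hydrogen: six on the amino nitrogens and two on carbon. Two bonds form in this step, C4-C12 and C7-N9. C4-C12 reaches across C7, and C7-N9 reaches across C4. No bond breaks. C7-C12 drops to a single bond, and C4-N9 drops to a single bond. C4 and C7 stay joined, and in the product that link is the edge shared by two three-membered rings. One of these rings, an aziridine, holds N9, C4 and C7; the other, a cyclopropane, holds C4, C7 and C12. At the end C4 is bonded to four atoms other than hydrogen: N9, C7, C12 and its amino nitrogen. The three amino groups stay on the atoms that bore them, and the product has no double bond left. At the transition state the reacting atoms C4, C12, C7 and N9 form a ring of four atoms. The level is ωB97M-V/def2-TZVP on geometries from B3LYP-D3(BJ)/def2-SVP in the gas phase throughout; each barrier is counted from the minimum at the reactant end of the path. Temperature 298.15 K; zero-point and thermal terms from a frequency calculation at B3LYP-D3(BJ)/def2-SVP. For the first reaction, in kcal/mol: 87.7 in electronic energy, 85.7 with zero-point energy, 85.4 as an enthalpy, 86.3 as a free energy (harmonic, 1 atm), 86.2 as a free energy (low modes after Grimme, 1 M).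

The second reaction starts from a bicycle in which a three-membered carbon ring shares one carbon-carbon bond with a six-membered ring. The six-membered ring holds the two shared carbons, a nitrogen, C3, O10 and C11; one shared carbon is bonded to the nitrogen and the other to C11. C3 carries one hydrogen, is double-bonded to that nitrogen and is single-bonded to O10. C11 is a methylene carbon between O10 and the three-membered ring, and one of its two hydrogens is H11. The third carbon of the three-membered ring is a methylene group outside the six-membered ring. Stereocentres are drawn at the two shared carbons, and both are drawn again in the product. C11-H11 breaks and C3-H11 forms, which carries H11 from C11 to C3. O10-C3 breaks, and the six-membered ring opens at that point. C11-O10 rises to a double bond. At the transition state the reacting atoms C3, O10, C11 and H11 form a ring of four atoms. The product carries a formyl group in which C11 bears the one hydrogen left to it and O10 is the carbonyl oxygen. C3 has become a methylene end with two hydrogens, still double-bonded to the nitrogen. The cyclopropane stays whole and bears the formyl group and the nitrogen on neighbouring carbons. From electronic energy to free energy, the second reaction's barrier in kcal/mol reads 89.4 (electronic energy), 84.4 (zero-point energy added), 84.4 (enthalpy), 84.6 (free energy, harmonic, 1 atm), 84.5 (free energy, low modes after Grimme, 1 M).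

Each drawing has a single species to the left of its arrow and a single species to the right. Moving the standard state from 1 atm to 1 M leaves both free-energy barriers as they are: in each reaction one species goes in and one saddle point comes out. Apart from the standard state, the last step moves the first reaction's barrier by about -0.1 and the second's by about 0.0 kcal/mol: the low modes' treatment after Grimme.

Each of the two reactants holds seven heavy atoms: four nitrogens and three carbons in the first reaction, five carbons, one nitrogen and one oxygen in the second reaction. Amino groups appear only in the first reaction, and an oxygen only in the second. The second reactant has seven bonds to hydrogen, all of them on carbon. The ring counts run opposite ways: the first reaction goes from an open chain to two rings, the second reaction from two rings to one. Double bonds run opposite ways too: the first reaction goes from two to none, the second reaction from one to two. The first reaction makes two bonds between heavy atoms and breaks none; the second reaction makes one bond, to hydrogen, and breaks two. At the transition state both have a ring of four atoms, in the first reaction four heavy atoms and in the second reaction three heavy atoms and a hydrogen. Across the two drawings, in the second reaction a hydrogen is among the atoms whose bonds form or break, in the first reaction none is; both start from one molecule and end as one; the two are paired because their electronic barriers lie within 5.0 kcal/mol, their heavy atoms within three, they share no molecule and are not of one class. In electronic energy the second reaction's barrier is the higher by 1.7 kcal/mol; in free energy (low modes after Grimme, 1 M) the first reaction's is, by 1.7 kcal/mol: the order has turned round. Step by step, the first reaction's barrier less the second's changes by +3.0 with zero-point energy, by -0.3 on the way to enthalpy, by +0.7 on the way to free energy and by 0.0 kcal/mol in the last step: together +3.4 kcal/mol, from -1.7 kcal/mol in electronic energy to +1.7 kcal/mol in free energy (low modes after Grimme, 1 M); a plus raises the first reaction's barrier against the second's. The largest of the four parts is that of zero-point energy; among pairs of this kind (a hydrogen at the changing bonds in one reaction alone; both from one molecule to one) drawn as this one is, computed alike, in which one step leads at all, it is that step in 74 of every 100. Adding zero-point energy moves the second reaction's barrier by -5.0 and the first reaction's by -2.0 kcal/mol: the second reaction's step is the lower by 3.0 kcal/mol. C11-H11, which breaks in the second reaction, sits on the methylene carbon between O10 and the cyclopropane, inside the ring that opens in the drawing. In the calculation, above 2,500 cm-1 the first reaction has eight modes in the reactant and eight at the saddle point, the second seven and six; in both the first count equals the number of bonds to hydrogen atoms; C11-H11, the one bond to hydrogen that breaks in the second reaction, stands beside one such mode that is missing at its saddle point; the first reaction has no bond to hydrogen that breaks and keeps every such mode. Split between the stretches of bonds to hydrogen and everything else, of the two zero-point steps the modes above 2,500 cm-1 give -0.3 in the first reaction and -4.3 kcal/mol in the second, 4.0 kcal/mol apart, the lower in the second reaction; all other modes together give -1.7 in the first and -0.7 kcal/mol in the second. For the ring closure of the first reaction and the ring opening of the second, as in 79 of 100 pairs of this kind, the reaction with a hydrogen among the atoms whose bonds form or break has the lower zero-point step; this share is counted over all pairs of the kind, and asks only which zero-point step is the lower. The modes above 2,500 cm-1 are the stretches of the bonds to hydrogen; in the second reaction the hydrogen whose bond breaks has no such stretch at the saddle point, and that stretch's zero-point energy comes off the barrier; all other modes together take back 1.0 kcal/mol of the 4.0 kcal/mol that the modes above 2,500 cm-1 put between the two zero-point steps.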